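Look at the two furans as drawn, `C[c:7]1o[c:8](N)[c:4](C)[c:2]1C` and `C[c:7]1[cH:2][c:4](C)[c:8](N)o1`. C7 and C8 flank the ring oxygen. C7 carries a methyl group, C8 carries an amino group, and C4, next to C8, carries another methyl group. The one change sits on C2, next to C7: the methyl member has a methyl group there, and the hydrogen member has a hydrogen. Everything else on the ring is the same in both. The reaction is `C[c:7]1o[c:8](N)[c:4](C)[c:2]1C>>C[C@@:7]12O[C@:8]1(N)[C:4](C)=[C:2]2C`. C8-C7 forms. C4-C2 rises to a double bond, while C8-C4 and C7-C2 drop to single bonds. The product as drawn holds a three-membered ring with the oxygen, fused to a four-membered carbon ring. The changed position is therefore no end of the new bond, but it is one end of the new double bond.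

The forecaster reasoned that a methyl group on C2 should stabilize the forming double bond more than it stabilizes a carbon of the furan ring. It expected part of that effect to reach the transition state already. The forecaster judged that this effect would outweigh anything the extra methyl group might add beside its neighbours. The forecaster expected the methyl member to have the lower barrier, and it guessed the size of the gap.

What follows is electronic energy at ωB97M-V/def2-TZVP on geometries from B3LYP-D3(BJ)/def2-SVP in the gas phase wherever nothing else is named, with each barrier counted from the minimum at the reactant end of the path. As to the order of the two members, the blind forecast that the methyl member would have the lower barrier holds: the barrier in electronic energy above the minimum at the reactant end of the path at ωB97M-V/def2-TZVP//B3LYP-D3(BJ)/def2-SVP in the gas phase for the hydrogen member, 89.6 kcal/mol, is higher than that for the methyl member, 86.4 kcal/mol. On the size of the gap, the blind forecast of 1.2 kcal/mol for the gap by which the methyl member would lie below the other, both barriers taken in electronic energy above the minimum at the reactant end of the path at ωB97M-V/def2-TZVP//B3LYP-D3(BJ)/def2-SVP in the gas phase, came out 2.0 kcal/mol too small, which counts as a hit. In the calculation, going from the hydrogen member to the methyl member, the barrier in electronic energy above the minimum at the reactant end of the path at ωB97M-V/def2-TZVP//B3LYP-D3(BJ)/def2-SVP in the gas phase of the methyl member lies 3.2 kcal/mol below that of the hydrogen member.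

The bond to ask about at the saddle point is the new one, C8-C7, whose end C7 stands beside the changed position. C8-C7 at the transition state of the hydrogen member, 1.86 Å, and that bond at the transition state of the methyl member, 1.87 Å, are about the same. For how far the bonds have come, the bond orders are of Wiberg's kind, in the IAO basis, at B3LYP-D3(BJ)/def2-SVP. Along the path, the transition state is early in both members. At the product end, the reaction energy in electronic energy between the minima at the two ends of the path at ωB97M-V/def2-TZVP//B3LYP-D3(BJ)/def2-SVP in the gas phase for the methyl member, 59.5 kcal/mol, is lower than that for the hydrogen member, 61.7 kcal/mol.

Read with the method that supplied the geometries, the methyl member has a barrier of 87.9 kcal/mol in electronic energy above the minimum at the reactant end of the path at B3LYP-D3(BJ)/def2-SVP in the gas phase for the methyl member. The hydrogen member shows a barrier of 90.6 kcal/mol in electronic energy above the minimum at the reactant end of the path at B3LYP-D3(BJ)/def2-SVP in the gas phase for the hydrogen member.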